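Stand with me at the reactant end of the path, where every bond is still as drawn in `C=[C:7]=[C:3]([C:6](=O)NC)[NH2:5]`. Look at what C3 carries. It holds the amino nitrogen N5, it holds the amide carbonyl carbon C6, and it is doubly bonded to C7, the middle carbon of a chain of three carbons with two double bonds in a row. Now look at the other end, `C=[C:7]([C:6](=O)NC)[C-:3]=[NH2+:5]`. Where is the amide group? It sits on C7. The drawing gives C3 a negative formal charge and N5 a positive one, with a double bond between them.

So what has to happen? You can read it off the two drawings. C6-C7 forms. C6-C3 breaks. In the drawings C3-C7 drops to a single bond and C3-N5 rises to a double bond. The amide carbon moves from one carbon to its neighbour, and the three atoms C3, C6 and C7 make up a ring of three atoms at the transition state.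

That leaves you with questions that the drawings alone leave open. How high is the climb? Where on the way does the top lie? How many stages does the path have?

Two conventions are needed now. On the energies: unless something else is named, an energy here is an electronic energy at B3LYP-D3(BJ)/def2-SVP in the gas phase, and a barrier is counted from the minimum at the reactant end of the path. On the bonds: the bond orders are of Wiberg's kind, in the IAO basis.

Now walk along the path and keep your eyes on C6 and its two partners. Where do these atoms stand near the start of the stretch? The calculation gives a point there: 3% into the stretch of the path in which the bonds change, the electronic energy at B3LYP-D3(BJ)/def2-SVP in the gas phase stands at 24.6 kcal/mol above the minimum at the reactant end of the path; C6-C7 is 2.19 Å long (bond order 0.06), C6-C3 is 1.55 Å long (0.89).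

What do you look at next? Watch for the place where each of the two bonds to C6 passes the midpoint of its own change. According to the calculation, C6-C3 reaches half of its change at 46% of the stretch of the path in which the bonds change, and C6-C7 reaches half of its change at 52% of that stretch.

And the top of the hill, where is it? The calculation finds that the transition state comes at 50% of that stretch. Put as a verdict on its position, judged by how far the bond changes have come, the transition state is central. How many stages are there? Here the calculation finds that the path has a single stage.

How high is that top? For the path itself the calculation gives a barrier of 55.7 kcal/mol in electronic energy above the minimum at the reactant end of the path at B3LYP-D3(BJ)/def2-SVP in the gas phase. On the same geometries the second method gives a barrier of 55.6 kcal/mol in electronic energy above the minimum at the reactant end of the path at ωB97M-V/def2-TZVP//B3LYP-D3(BJ)/def2-SVP in the gas phase.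

Now go on to the product side and look once again at C6 and at its two distances. Where do the atoms stand near the end of the stretch, and what is the energy there? The calculation gives this last point: 98% into the stretch of the path in which the bonds change, the electronic energy at B3LYP-D3(BJ)/def2-SVP in the gas phase stands at 31.1 kcal/mol above the minimum at the reactant end of the path; C6-C7 is 1.54 Å long (bond order 0.88), C6-C3 is 2.25 Å long (0.04).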